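What actually has to happen in `N#CC[CH2:1][C:6](=O)[CH:5]=[N+:9]=[N-:4]>>N#CC[CH2:1][CH:5]=[C:6]=O.[N:9]#[N:4]`, and how high is the barrier to it?

Start with the bonds, by their labels. C1-C5 forms, C1-C6 breaks and C5-N9 breaks: one bond made, two bonds broken. Now look at where those atoms sit. On the left you have a chain: the cyano group is bonded to a methylene carbon, that carbon is bonded to the methylene carbon C1, and C1 is bonded to the carbonyl carbon C6. C6 carries its oxygen and is joined to C5, which bears one hydrogen and the diazo unit: C5 is double-bonded to N9 and N9 is double-bonded to N4, with a formal plus charge on N9 and a formal minus charge on N4.

Walk through the right side the same way. The chain again leaves the cyano group and reaches C1, but the next atom along it is now C5, and C6 stands at the end, bearing the oxygen. C1, with the arm it carries, migrates from C6 to C5, and those two carbons swap places in the chain. The oxygen stays on C6, and the carbon-oxygen bond is drawn double on both sides. C5 keeps its hydrogen. With C5-N9 broken, N9 and N4 leave as `[N:9]#[N:4]`. C6-C5, drawn single in the reactant, rises to a double bond, and C6 ends up with two double bonds, the mark of the ketene `N#CCCC=C=O`. N9-N4, drawn double, becomes the triple bond of dinitrogen, and both formal charges are gone. The cyano group and the methylene next to it take no part: none of their bonds appears among the changes. All of this belongs to the same step, with one saddle point between the diazo ketone and the two products.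

Energies are electronic, at B3LYP-D3(BJ)/def2-SVP; the barrier is counted from the minimum at the reactant end of the path; each number in a solvent rests on single points at the gas-phase geometries and is set against the gas phase; 0.5 kcal/mol or less counts as about the same. At that reactant end, C1 is still bonded to C6 and C5 to N9. The calculation gives the step a barrier of 44.3 kcal/mol in the gas phase. Acetonitrile raises the barrier by 0.6 kcal/mol in the conductor-like model and raises it by 1.2 kcal/mol in SMD. Toluene raises the barrier by 0.2 kcal/mol in the conductor-like model and raises it by 1.3 kcal/mol in SMD: the first counts as about the same as in the gas phase. In the conductor-like model the barrier comes out about the same in acetonitrile and in toluene: 0.4 kcal/mol apart. The charges are IAO charges. The labelled atoms are C1, C5, C6, N9 and N4 as drawn: at them C1-C5 forms, C1-C6 and C5-N9 break, C6-C5 rises to a double bond, and N9-N4 becomes a triple bond. The labelled atoms bear 0.34 e less charge, whatever its sign, at the transition state than at the reactant end of the path. Of every 100 steps computed alike whose labelled atoms bear over 0.10 e less charge, signs aside, at the transition state, acetonitrile in the conductor-like model lowers the barrier in 31, leaves it about the same in 37 and raises it in 32: this step is one of the 32 with the higher barrier; in SMD acetonitrile raises this step's barrier. This step's gas-phase barrier is better taken from ωB97M-V/def2-TZVP, which on the same geometries gives 33.9 kcal/mol.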